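Question: for the cycloaddition `FC(F)(F)[C:2]#[N+:6][O-:7].COC[CH:5]=[CH2:1]>>COC[C@@H:5]1[O:7][N:6]=[C:2](C(F)(F)F)[CH2:1]1`, follow the path from the reactant end to the product end and say where the transition state lies and how high the barrier is.

Answer. Start with what the drawn structures show. In `FC(F)(F)[C:2]#[N+:6][O-:7]` the carbon C2 carries the trifluoromethyl group and is triply bonded to N6, which bears a formal positive charge; N6 is bonded to O7, which bears a formal negative charge. In `COC[CH:5]=[CH2:1]` the double bond joins C1, an unsubstituted methylene end, to C5, which carries one hydrogen and the methoxymethyl group. The product `COC[C@@H:5]1[O:7][N:6]=[C:2](C(F)(F)F)[CH2:1]1` is a ring of five members in which C1 is bonded to C2 and C5 is bonded to O7.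

From this the bond changes are read directly. C2-C1 forms. O7-C5 forms. The triple bond C2-N6 is drawn as a double bond in the product, and C1-C5 drops to a single bond. C5 becomes a stereocentre that holds the methoxymethyl group, the ring oxygen, the ring methylene and a hydrogen. The five reacting atoms C1, C2, N6, O7 and C5 form a ring of five atoms at the transition state.

Three things are open. Does the path pass through any intermediate stage? Where on the path does the energy reach its top? How long are the two new contacts there, and what bond orders do they have?

Two conventions are needed to follow the path. For the energies, barriers are counted from the complex of the two partners; unless something else is named they are given in electronic energy, in the gas phase, at B3LYP-D3(BJ)/def2-SVP. For the bonds, the bond orders are of Wiberg's kind, in the IAO basis.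

On the shape of the path the calculation finds that the path has a single stage. As for the top of the energy, the transition state lies at 29% of the stretch of the path in which the bonds change, and judged by how far the bond changes have come, the transition state is early.

At this point the things to look at are the two contacts between the partners, carbon to carbon at the methylene end and oxygen to carbon at the substituted end. In the computed path, 29% into the stretch of the path in which the bonds change, the electronic energy at B3LYP-D3(BJ)/def2-SVP in the gas phase stands at 11.0 kcal/mol above the complex of the two partners; C2-C1 is 2.22 Å long (bond order 0.28), O7-C5 is 2.48 Å long (0.18).

The height of this point is the barrier of the reaction. The geometry's own level yields a barrier of 11.0 kcal/mol in electronic energy above the complex of the two partners at B3LYP-D3(BJ)/def2-SVP in the gas phase. A single-point energy on the same geometries yields a barrier of 13.6 kcal/mol in electronic energy above the complex of the two partners at ωB97M-V/def2-TZVP//B3LYP-D3(BJ)/def2-SVP in the gas phase.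

What remains is the product end of the stretch. There the same two contacts are to be read again, now as ring bonds of the heterocycle, along with the energy relative to the starting complex. In the calculation, 100% into the stretch of the path in which the bonds change, the electronic energy at B3LYP-D3(BJ)/def2-SVP in the gas phase stands at 36.2 kcal/mol below the complex of the two partners; C2-C1 is 1.54 Å long (bond order 0.98), O7-C5 is 1.63 Å long (0.83).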